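Take the reaction on the board and read it from the groups outward: `[OH+]=C([CH:4]=[CH2:9])/[CH:5]=[CH:3]/C(F)F>>OC1=[CH:5][C@@H:3](C(F)F)[CH2:9][CH+:4]1`. What stands on the left? A carbon with a protonated carbonyl oxygen, and the formal positive charge is drawn on that oxygen. This carbonyl carbon carries two arms. One arm is a plain vinyl group: C4 is bonded directly to the carbonyl carbon, and C9 is its methylene end, with two hydrogens and no substituent. The other arm starts at C5, also bonded directly to the carbonyl carbon, and C5 is double-bonded to C3. And what does C3 carry? One hydrogen and the difluoromethyl group. So the two arm ends are C9 and C3, each a carbon of a double bond, and each stands two bonds from the carbonyl carbon.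

Now look at the right-hand side. You find a ring of five carbons: the carbon bearing the hydroxyl group, then C5, C3, C9 and C4. Which link is new? Walk around the ring and you meet every bond of the open chain except one, the link between the two arm ends. One bond forms in this step, C9-C3, and it closes the ring. The rest of the drawing changes around that bond. C5 is now double-bonded to the carbon bearing the hydroxyl group, C9 is a ring methylene group, and C3 is a stereocentre that keeps the difluoromethyl group. The formal positive charge is drawn on C4, which keeps its one hydrogen. How high is the pass from the open cation to this ring?

Each number in a solvent rests on single points at the gas-phase geometries, in electronic energy at B3LYP-D3(BJ)/def2-SVP, and is set against the gas phase; the barrier is counted from the minimum at the reactant end of the path; up to 0.5 kcal/mol counts as about the same. The calculation gives a barrier of 17.8 kcal/mol in the gas phase. In the conductor-like model acetonitrile lowers the barrier by 0.3 kcal/mol and toluene lowers it by 0.2 kcal/mol: both count as about the same as in the gas phase. In SMD acetonitrile lowers the barrier by 1.7 kcal/mol and toluene lowers it by 1.2 kcal/mol. Between the conductor-like model and SMD the barrier differs most for acetonitrile: by 1.4 kcal/mol, SMD's being the lower. By charge is meant the IAO charge. The labelled atoms are C4 and C9 of the vinyl arm and C5 and C3 of the other arm: at them C9-C3 forms, C9-C4 drops to a single bond and C5-C3 drops to a single bond. The labelled atoms bear 0.11 e less charge, whatever its sign, at the transition state than at the reactant end of the path. In every 100 steps computed alike whose labelled atoms bear over 0.10 e less charge, signs aside, at the transition state, acetonitrile in the conductor-like model lowers the barrier in 31, raises it in 31 and leaves it about the same in 38: this step belongs to the 38 with about the same barrier; in SMD acetonitrile lowers this step's barrier.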